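The reaction as drawn is `COC(=O)[C:7]#[N+:2][S-:9].CC/[CH:8]=[CH:3]/C=O>>CC[C@@H:8]1[S:9][N:2]=[C:7](C(=O)OC)[C@H:3]1C=O`. In the left-hand molecule, C7 carries a methyl ester group and is joined by a triple bond to N2; N2 carries a formal positive charge and is bonded to S9, which carries a formal negative charge. The partner is an open-chain unsaturated aldehyde with a carbon-carbon double bond, drawn trans, between C8 and C3. C3 bears the formyl group and one hydrogen, and C8 bears an ethyl group and one hydrogen. As drawn, from left to right, this step is a 1,3-dipolar cycloaddition of a nitrile sulfide to an alkene. The three-atom unit of the nitrile sulfide runs from C7 through N2 to S9, and its two end atoms are the ones that bind the alkene carbons. C7 meets C3, the carbon with the formyl group, and S9 meets C8, the carbon with the ethyl group. Two bonds form, C7-C3 and S9-C8. C3-C8 drops to a single bond, and C7-N2 drops to a double bond. The nitrogen and the sulfur stay bonded to each other throughout, and the drawn structure on the right has no formal charges. What is new there is a five-membered ring of S9, N2, C7, C3 and C8 with a carbon-nitrogen double bond. The ester group now sits on the doubly bonded ring carbon C7, the formyl group on its ring neighbour C3, and the ethyl group on C8, the ring carbon bonded to sulfur. C3 and C8 are drawn as stereocentres.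
Both barriers are electronic energies in the gas phase, counted from the complex of the two partners, on geometries from B3LYP-D3(BJ)/def2-SVP. Counted from the separated molecules this step's barrier at B3LYP-D3(BJ)/def2-SVP is 1.6 kcal/mol: the two first bind to a complex 5.4 kcal/mol below them, and it is from that complex that the climb to the saddle point starts; so the barriers here count from it. The depth of the complex is no sharp number here: in a double-zeta basis close partners borrow each other's basis functions, and that lowers both the complex and the transition state by a few kcal/mol against the separated molecules. From B3LYP-D3(BJ)/def2-SVP to ωB97M-V/def2-TZVP this step's barrier goes from 7.0 kcal/mol to 9.0 kcal/mol: by +2.0 kcal/mol. For that change the class's median is +2.8 kcal/mol over 667 steps computed alike; eight of ten lie between +1.7 kcal/mol and +4.0 kcal/mol; this step lies inside that span. Add the class's median to a barrier at B3LYP-D3(BJ)/def2-SVP: in eight of ten or more of these steps the sum lay within 1.2 kcal/mol of the barrier at ωB97M-V/def2-TZVP; on a next step of the class allow for as much. For this step too the sum came within the allowance: 9.8 kcal/mol, 0.8 kcal/mol from its barrier at ωB97M-V/def2-TZVP; taken as it is, the barrier at B3LYP-D3(BJ)/def2-SVP misses that at ωB97M-V/def2-TZVP by 2.0 kcal/mol; this step is itself among the 667 steps counted.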